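What actually sits at the reacting atoms? The step as drawn is `Cc1cc(Cl)c[n:2]c1.Clc1ccc([C:4](=[O:7])[O:9][OH:1])cc1>>Cc1cc(Cl)c[n+:2]([O-:1])c1.Clc1ccc([C:4]([OH:7])=[O:9])cc1`. N2 is the nitrogen of a six-membered ring. Its two ring neighbours carry hydrogen alone, and the chlorine and the methyl group stand on the next ring atoms along, one on either side. In the other molecule O1 carries H1 and is bonded to O9, and O9 sits on C4, the carbon that also bears O7 and the chlorinated benzene ring. What has to change can be read off the two sides. N2-O1 forms and H1-O7 forms. O1-H1 breaks and O1-O9 breaks. C4-O7 drops to a single bond and O9-C4 rises to a double bond.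

As drawn, from left to right, this step is an oxidation of a pyridine at nitrogen to its N-oxide by a peracid.

None of that supplies an energy. How high is the barrier, and how far does the number differ from level to level? The saddle point and the minima on both sides were optimised at B3LYP-D3(BJ)/def2-SVP, and every other level is a single point on those geometries. The setting, unless another is named: electronic energy, B3LYP-D3(BJ)/def2-SVP, the gas phase, with a barrier measured from the separated molecules. The calculation starts from an 11.3 kcal/mol barrier at B3LYP-D3(BJ)/def2-SVP in the gas phase, in electronic energy, above the separated molecules. For the step as a whole it has a -25.6 kcal/mol reaction energy at B3LYP-D3(BJ)/def2-SVP in the gas phase, in electronic energy, between the separate, relaxed molecules of the two sides.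

Can one number be trusted alone? Ask the levels with the nearest names, beginning with the one that shares its basis set with the geometry's level. It gives a 14.1 kcal/mol barrier at B3LYP/def2-SVP//B3LYP-D3(BJ)/def2-SVP in the gas phase, in electronic energy, above the separated molecules. Beside that stands a -25.3 kcal/mol reaction energy at B3LYP/def2-SVP//B3LYP-D3(BJ)/def2-SVP in the gas phase, in electronic energy, between the separate, relaxed molecules of the two sides. In electronic energy in the gas phase, the change from B3LYP-D3(BJ)/def2-SVP to B3LYP/def2-SVP//B3LYP-D3(BJ)/def2-SVP raises the barrier, counted from the separated molecules, by 2.8 kcal/mol.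

What of a level that differs from the geometry's level in its basis set alone? Its answer is an 11.2 kcal/mol barrier at B3LYP-D3(BJ)/6-31G(d)//B3LYP-D3(BJ)/def2-SVP in the gas phase, in electronic energy, above the separated molecules. The two sides of the step are then separated by a -22.3 kcal/mol reaction energy at B3LYP-D3(BJ)/6-31G(d)//B3LYP-D3(BJ)/def2-SVP in the gas phase, in electronic energy, between the separate, relaxed molecules of the two sides. In electronic energy in the gas phase, the change from B3LYP-D3(BJ)/def2-SVP to B3LYP-D3(BJ)/6-31G(d)//B3LYP-D3(BJ)/def2-SVP moves the barrier, counted from the separated molecules, by 0.1 kcal/mol: the two values count as about the same.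

Next comes another functional, taken first on the basis set of the geometry's level. The calculation now has a 19.3 kcal/mol barrier at ωB97X-D/def2-SVP//B3LYP-D3(BJ)/def2-SVP in the gas phase, in electronic energy, above the separated molecules. With it goes a -26.0 kcal/mol reaction energy at ωB97X-D/def2-SVP//B3LYP-D3(BJ)/def2-SVP in the gas phase, in electronic energy, between the separate, relaxed molecules of the two sides. In electronic energy in the gas phase, the change from B3LYP-D3(BJ)/def2-SVP to ωB97X-D/def2-SVP//B3LYP-D3(BJ)/def2-SVP raises the barrier, counted from the separated molecules, by 8.0 kcal/mol.

And that functional on a third basis set? Here stands an 18.2 kcal/mol barrier at ωB97X-D/6-311+G(d,p)//B3LYP-D3(BJ)/def2-SVP in the gas phase, in electronic energy, above the separated molecules. The step as a whole comes to a -26.0 kcal/mol reaction energy at ωB97X-D/6-311+G(d,p)//B3LYP-D3(BJ)/def2-SVP in the gas phase, in electronic energy, between the separate, relaxed molecules of the two sides. In electronic energy in the gas phase, the change from B3LYP-D3(BJ)/def2-SVP to ωB97X-D/6-311+G(d,p)//B3LYP-D3(BJ)/def2-SVP raises the barrier, counted from the separated molecules, by 6.9 kcal/mol.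

One functional remains, on that third basis set. What does it say? It gives a 23.0 kcal/mol barrier at M06-2X/6-311+G(d,p)//B3LYP-D3(BJ)/def2-SVP in the gas phase, in electronic energy, above the separated molecules. Beside it stands a -24.2 kcal/mol reaction energy at M06-2X/6-311+G(d,p)//B3LYP-D3(BJ)/def2-SVP in the gas phase, in electronic energy, between the separate, relaxed molecules of the two sides. In electronic energy in the gas phase, the change from B3LYP-D3(BJ)/def2-SVP to M06-2X/6-311+G(d,p)//B3LYP-D3(BJ)/def2-SVP raises the barrier, counted from the separated molecules, by 11.7 kcal/mol.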